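`CC(C)/[CH:9]=[S+:5]/[O-:8].Fc1ccccc1[CH:7]=[CH2:6]>>CC(C)[C@@H:9]1[S:5][O:8][C@H:7](c2ccccc2F)[CH2:6]1`

`CC(C)/[CH:9]=[S+:5]/[O-:8].C1CC([CH:7]=[CH2:6])C1>>CC(C)[C@@H:9]1[S:5][O:8][C@H:7](C2CCC2)[CH2:6]1`

Each of the two reactions drawn here, read from left to right, is a 1,3-dipolar cycloaddition of a sulfine (a thiocarbonyl oxide) to an alkene.

The same sulfine goes into both the 2-fluorophenyl member and the cyclobutyl member. In this molecule, C9 carries one hydrogen and an isopropyl group and is double-bonded to S5, and S5 is bonded to O8. As drawn, S5 has the positive charge and O8 the negative one. Its partner in each reaction is an alkene with a plain methylene end, C6, joined by a double bond to C7, which carries one hydrogen and the group that varies.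

The bond changes are the same in both reactions. Two bonds form: C9-C6 and O8-C7. C9-S5 drops to a single bond, and C6-C7 drops to a single bond.

The one change is the group on C7. In the 2-fluorophenyl member it is a benzene ring with a fluorine on the carbon next to the one attached to C7. In the cyclobutyl member it is a four-membered carbon ring, attached through one of its ring carbons. In both, the group sits directly on an atom that gains a bond.

Each product is a saturated five-membered ring running C9, S5, O8, C7, C6 and back to C9. C9 keeps the isopropyl group, C7 keeps the varied group, and C6 is the methylene between them. Neither S5 nor O8 carries a charge as drawn.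

The numbers compared are electronic energies in the gas phase; two barriers that lie 1.0 kcal/mol or less apart count as too close to call; for either member a barrier is the height above the separated molecules; both levels use one set of geometries, optimised at B3LYP-D3(BJ)/def2-SVP.

The barriers at B3LYP-D3(BJ)/def2-SVP are 3.8 kcal/mol for the 2-fluorophenyl member and 6.7 kcal/mol for the cyclobutyl member, a gap of 2.9 kcal/mol with the 2-fluorophenyl member as the lower.

At B3LYP-D3(BJ)/def2-TZVP one finds a barrier of 11.8 kcal/mol for the 2-fluorophenyl member and of 15.3 kcal/mol for the cyclobutyl member; between the two lies a gap of 3.5 kcal/mol, the 2-fluorophenyl member being the lower.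

Between B3LYP-D3(BJ)/def2-SVP and B3LYP-D3(BJ)/def2-TZVP the two barriers move by +8.0 kcal/mol (the 2-fluorophenyl member) and +8.6 kcal/mol (the cyclobutyl member); the gap between the two, counted as the cyclobutyl member's barrier less the 2-fluorophenyl member's, changes from +2.9 kcal/mol to +3.5 kcal/mol, by 0.6 kcal/mol.

Across 436 counted pairs of 356 reactions in this class, barriers move by 9.1 kcal/mol in the median, gaps by 0.9 kcal/mol, each taken without its sign; in eight of ten pairs the gap moves by 1.5 kcal/mol at most; the order that is called at B3LYP-D3(BJ)/def2-SVP, in 297 pairs, stands at B3LYP-D3(BJ)/def2-TZVP in 243, is turned round in none and is too close to call in 54; this pair is one of those counted.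

With a further pair of the class in view, the gap at B3LYP-D3(BJ)/def2-TZVP is estimated as the gap at B3LYP-D3(BJ)/def2-SVP, plus or minus 1.5 kcal/mol in eight cases of ten; against a gap's 0.9 kcal/mol, a barrier's own median move is 9.1 kcal/mol: twice as much or more; none of these numbers says how accurate either level is.

The gap of this pair moves by 0.6 kcal/mol, which lies within the 1.5 kcal/mol that covers eight cases of ten; the order of the two holds, with the 2-fluorophenyl member the lower at B3LYP-D3(BJ)/def2-SVP as at B3LYP-D3(BJ)/def2-TZVP.

How often such an estimate holds was counted on some computed cases of the class; for further cases it may hold less often.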